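The forecaster's first thought on seeing `COC(=O)C[N+:7](=[CH2:2])[O-:6].COC(=O)C[C:3]#[CH:8]>>COC(=O)C[N:7]1[CH2:2][CH:8]=[C:3](CC(=O)OC)[O:6]1` was that neither partner would be strongly polarized. Before you follow that thought any further, read the drawing with me. As drawn, from left to right, this step is a 1,3-dipolar cycloaddition of a nitrone to an alkyne. Partner A is `[CH2:2]=[N+:7]([O-:6])CC(=O)OC`, which bears C2, O6 and N7, and partner B is `[CH:8]#[C:3]CC(=O)OC`, which bears C3 and C8. In partner A, C2 is the methylene end, doubly bonded to N7, and N7 also carries O6 and a methylene group with an ester group on it. In partner B, C8 is the terminal carbon of the triple bond, and C3 carries the second methylene group and the second ester group. Two bonds form, C2-C8 and O6-C3, and the product holds a ring of five atoms.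

What would you guess for the height of the barrier? The forecaster reasoned that both ester groups would perturb the reaction only weakly. It expected the orbital match between the partners to govern the barrier. The forecaster thought that a stiff alkyne would pay for bending toward the ring. It expected a barrier above that of the corresponding alkene case.

And the two forming bonds? The forecaster reasoned that a terminal carbon would accept a new bond more readily than a substituted one. It expected C2-C8 to be the shorter forming bond at the saddle point and O6-C3 the longer one. How should the saddle point look as a whole? The forecaster expected both distances to stay well short of their final values. It inferred that a ring formation releasing much energy would have an early transition state.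

Now you can open the calculation. Unless something else is named, an energy here is an electronic energy with zero-point energy at ωB97M-V/def2-TZVP on geometries from B3LYP-D3(BJ)/def2-SVP in the gas phase and a barrier is counted from the separated molecules. How high is the climb? The calculation arrives at a barrier of 9.6 kcal/mol above the separated molecules, in electronic energy with zero-point energy at ωB97M-V/def2-TZVP//B3LYP-D3(BJ)/def2-SVP in the gas phase. The blind forecast of 21.0 kcal/mol for the barrier in electronic energy with zero-point energy above the separated molecules at ωB97M-V/def2-TZVP//B3LYP-D3(BJ)/def2-SVP in the gas phase turned out 11.4 kcal/mol too high.

What does each partner pay to reach its shape at the top? The electronic distortion energy of partner A at B3LYP-D3(BJ)/def2-SVP in the gas phase, 13.3 kcal/mol, is larger than that of partner B, 8.9 kcal/mol. Once the distorted partners meet, you have an electronic interaction energy of -20.7 kcal/mol between the two distorted partners at the transition state at B3LYP-D3(BJ)/def2-SVP in the gas phase. And what of the balance between the two sides of the arrow? Here the computed value is a reaction energy that comes to -52.4 kcal/mol between the separate, relaxed molecules of the two sides, in electronic energy with zero-point energy at ωB97M-V/def2-TZVP//B3LYP-D3(BJ)/def2-SVP in the gas phase. The path has a single stage.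

Let us go to that saddle point and put a ruler on it. The optimised structure has C2-C8 at 2.19 Å at the transition state. The forecast of 2.22 Å for C2-C8 turned out 0.03 Å too long, which counts as a hit. Now take the second forming bond, where you find O6-C3 at 2.19 Å. The forecast of 2.32 Å for O6-C3 turned out 0.13 Å too long, which counts as a hit. Move on to the product and you meet C2-C8 at 1.51 Å at the product end of the path and O6-C3 at 1.37 Å.

A ruler tells you only part of the story, so turn to the electrons. By bond order is meant the Wiberg bond order in the IAO basis, by charge the IAO charge, at B3LYP-D3(BJ)/def2-SVP. The saddle point carries a C2-C8 bond order of 0.34 at the transition state and an O6-C3 bond order of 0.27. Beside these two stand a C2-N7 bond order of 1.40, a C8-C3 bond order of 2.52 and an N7-O6 bond order of 1.23. How far have the forming bonds come? C2-C8 has covered 34% of the way to its product bond order, and O6-C3 has covered 26% of the way to its product bond order. On average the two forming bonds stand at 30% of their change in bond order. As for the position of the saddle point on the path, the blind forecast that the transition state would be early holds: the saddle point is early.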